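In `CC[CH2:6][c:9]1[n:2][o:8][c:5](=O)[o:4]1>>CC[CH2:6][N:2]=[C:9]=[O:4].O=[C:5]=[O:8]`, a propyl group stands on C9, joined through its methylene carbon C6, and an exocyclic carbonyl oxygen stands on C5.

The step drawn here, read from left to right, is a loss of carbon dioxide from a dioxazolone to an isocyanate (the Lossen type).

What is each molecule? The reactant `CC[CH2:6][c:9]1[n:2][o:8][c:5](=O)[o:4]1` is a five-membered ring of two carbons, one nitrogen and two oxygens. Its ring atoms run C9, N2, O8, C5, O4 and back to C9. The product side holds two molecules: the isocyanate `CC[CH2:6][N:2]=[C:9]=[O:4]`, a chain of C6, N2, C9 and O4 on the propyl skeleton, and carbon dioxide `O=[C:5]=[O:8]`, made of C5, O8 and the carbonyl oxygen.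

Which bonds are new and which are gone? One bond is new: C6-N2 forms. Three are gone: C6-C9, N2-O8 and C5-O4 break. C6 passes from C9 to N2. C9-O4 rises to a double bond, and O8-C5 rises to a double bond.

Reaction energies are differences between the separate, relaxed molecules of the two sides; both levels are run on one set of geometries, from B3LYP-D3(BJ)/def2-SVP; all energies are electronic energies in the gas phase. For this step the calculation gives a reaction energy of -37.5 kcal/mol at M06-2X/def2-TZVP and of -35.6 kcal/mol at ωB97M-V/def2-TZVP; that is a shift of +1.9 kcal/mol. For this class (256 counted steps), the median shift is +1.6 kcal/mol and eight of ten fall between +1.4 kcal/mol and +1.9 kcal/mol; among those counted, this step lies at the upper end of that span. As to a further step of the class, add 1.6 kcal/mol to the value at M06-2X/def2-TZVP, and the result estimates its reaction energy at ωB97M-V/def2-TZVP, usually to within 0.3 kcal/mol (how far the span above reaches from its median); such a margin covers the move from one level to the other and says nothing of the error left at the second. Applied to this step, the rule turns -37.5 kcal/mol into -35.9 kcal/mol (plus 1.6 kcal/mol); the value computed at ωB97M-V/def2-TZVP is -35.6 kcal/mol; 0.3 kcal/mol apart, inside the margin.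

How often such an estimate holds was counted on some computed cases of the class; for further cases it may hold less often.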